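You want the bonds that have to be made and broken, named by their labels, and the drawing gives you all of them: `COc1cccc(-c2cc(C)[c:3]([N:1]=[N+:4]=[N-:2])[n:6]c2)c1>>COc1cccc(-c2cc(C)[c:3]3[n:6](c2)[n:2][n:4][n:1]3)c1`. As drawn, from left to right, this step is an azide-tetrazole ring closure. Which bond has to be made? N6-N2 forms, between the ring nitrogen N6 and the terminal azide nitrogen N2. And which bond has to be broken? None: in this drawing, no atom parts from a neighbour.

What does the reactant hold at these atoms? It is a pyridine with three substituents, and N6 is its ring nitrogen. The azide group stands on C3, the ring carbon right next to N6, and runs from N1 through the central N4, formally positive, to N2, formally negative. The other ring neighbour of C3 carries a methyl group. The ring carbon opposite C3 bears a phenyl ring, and that phenyl ring has a methoxy group in its meta position.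

What is new in the product? You now have a five-membered tetrazole ring made of C3, N1, N4, N2 and N6, fused to the pyridine ring through C3 and N6. N6 now bears N2 as its third neighbour, C3-N1 gains double-bond character, and the formal charges drawn on N4 and N2 are gone.

Electronic energies in the gas phase, barriers from the reactant at its lowest located minimum; both levels on geometries from B3LYP-D3(BJ)/def2-SVP. The barrier of this step: 23.0 kcal/mol at M06-2X/def2-TZVP; 19.5 kcal/mol at ωB97M-V/def2-TZVP; the move, -3.5 kcal/mol. The median move among 430 steps of its class computed alike is -3.4 kcal/mol; eight of ten are found in the span from -3.6 kcal/mol to -2.9 kcal/mol: this step lies inside that span. The class's median added to the barrier at M06-2X/def2-TZVP estimates the barrier at ωB97M-V/def2-TZVP for a next step computed alike, 0.5 kcal/mol being the allowance: the sum lay that near in eight of ten or more of the steps counted. If nothing is added, this step's barrier at M06-2X/def2-TZVP is 3.5 kcal/mol off the one at ωB97M-V/def2-TZVP; after the median is added the sum, 19.6 kcal/mol, stands 0.1 kcal/mol away, within the allowance. None of the 430 steps counted is this step.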